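Before any energy is quoted, what do the drawn structures say? The diene `[CH2:3]=[CH:1]/[CH:4]=[CH:9]\OC` carries a methoxy group on C9, and its other end, C3, is an unsubstituted methylene carbon. The alkene partner `O=C/[CH:5]=[CH:2]/Cl` has a formyl group on C5 and a chlorine on C2. With labels the step is `CO/[CH:9]=[CH:4]\[CH:1]=[CH2:3].O=C/[CH:5]=[CH:2]/Cl>>CO[C@@H:9]1[CH:4]=[CH:1][CH2:3][C@H:5](C=O)[C@H:2]1Cl`. Two bonds form: C3-C5 is a new bond and C9-C2 is a new bond. C3-C1, C4-C9 and C5-C2 each go from double to single as drawn, and C1-C4 rises to a double bond. The product is a cyclohexene in which the methoxy-bearing carbon stands next to the chlorine-bearing carbon, and the formyl-bearing carbon next to the methylene group.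

What shape does the saddle point have? In the optimised structure the reacting atoms form a ring of six atoms, the approach is exo and the diene is s-cis.

A sceptic asks next what a barrier means here, from where it is counted and in which model. The convention comes before any number: the level is B3LYP-D3(BJ)/def2-SVP in the gas phase and the energies are given in electronic energy, unless something else is named; a barrier is counted from the separated molecules. The saddle point and the minima on both sides were optimised there; every other level is a single point on those structures.

How high is the climb at the geometry's own level? The calculation finds a barrier of 13.0 kcal/mol in electronic energy above the separated molecules at B3LYP-D3(BJ)/def2-SVP in the gas phase.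

What does each other level make of the same saddle point? With the first of them one obtains a barrier of 15.2 kcal/mol in electronic energy above the separated molecules at M06-2X/6-31G(d)//B3LYP-D3(BJ)/def2-SVP in the gas phase. Keeping that name but taking its second basis set yields a barrier of 17.2 kcal/mol in electronic energy above the separated molecules at M06-2X/6-311+G(d,p)//B3LYP-D3(BJ)/def2-SVP in the gas phase. Next stands a barrier of 16.3 kcal/mol in electronic energy above the separated molecules at PBE0-D3(BJ)/def2-TZVP//B3LYP-D3(BJ)/def2-SVP in the gas phase. Then comes a barrier of 20.2 kcal/mol in electronic energy above the separated molecules at ωB97X-D/6-311+G(d,p)//B3LYP-D3(BJ)/def2-SVP in the gas phase. The remaining one returns a barrier of 21.0 kcal/mol in electronic energy above the separated molecules at ωB97M-V/def2-TZVP//B3LYP-D3(BJ)/def2-SVP in the gas phase.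

And where does the product lie? At the geometry's own level the step has a reaction energy in electronic energy between the separate, relaxed molecules of the two sides at B3LYP-D3(BJ)/def2-SVP in the gas phase that comes to -42.0 kcal/mol. For one other level, the computed value is a reaction energy in electronic energy between the separate, relaxed molecules of the two sides at PBE0-D3(BJ)/def2-TZVP//B3LYP-D3(BJ)/def2-SVP in the gas phase that comes to -43.3 kcal/mol.

How far does each number stand from the starting one? In electronic energy in the gas phase, the change from B3LYP-D3(BJ)/def2-SVP to M06-2X/6-31G(d)//B3LYP-D3(BJ)/def2-SVP raises the barrier, counted from the separated molecules, by 2.2 kcal/mol. In electronic energy in the gas phase, the change from B3LYP-D3(BJ)/def2-SVP to M06-2X/6-311+G(d,p)//B3LYP-D3(BJ)/def2-SVP raises the barrier, counted from the separated molecules, by 4.1 kcal/mol. In electronic energy in the gas phase, the change from B3LYP-D3(BJ)/def2-SVP to PBE0-D3(BJ)/def2-TZVP//B3LYP-D3(BJ)/def2-SVP raises the barrier, counted from the separated molecules, by 3.3 kcal/mol. In electronic energy in the gas phase, the change from B3LYP-D3(BJ)/def2-SVP to ωB97X-D/6-311+G(d,p)//B3LYP-D3(BJ)/def2-SVP raises the barrier, counted from the separated molecules, by 7.2 kcal/mol. In electronic energy in the gas phase, the change from B3LYP-D3(BJ)/def2-SVP to ωB97M-V/def2-TZVP//B3LYP-D3(BJ)/def2-SVP raises the barrier, counted from the separated molecules, by 7.9 kcal/mol.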